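How close can someone get to this transition state with only the structures to go on?

That is a fair question, and this step lets us answer it item by item. The forecaster saw the structures, the bonds that change, the level, the medium and what was asked; it saw no number of the calculation. The step it saw is `[CH:2]#[N+:3][NH-:7].C[C:8](C)=[CH:5]CC#N>>C[C:8]1(C)[CH:2]=[N:3][NH:7][C@H:5]1CC#N`. The step drawn here, read from left to right, is a 1,3-dipolar cycloaddition of a nitrile imine to an alkene. Partner A is `[CH:2]#[N+:3][NH-:7]`, which bears C2, N3 and N7, and partner B is `C[C:8](C)=[CH:5]CC#N`, which bears C5 and C8. Two bonds form, C2-C8 and N7-C5, and a five-membered ring closes. C8 carries two methyl groups, and C5 carries a hydrogen and a methylene arm ending in the cyano group.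

Start with the reasoning on the barrier. The forecaster reasoned that the methyl groups would put the larger filled-orbital coefficient of partner B on C5. It thought that C2 would be the better nucleophilic end of partner A. It concluded that the electronically natural pairing would send C2 to C5. The path in question bonds C2 to C8. The forecaster judged that this pairing would pay two penalties, one from the methyl groups on C8 and a mild electronic one. It reasoned that both would lift the barrier.

The lengths came next. The forecaster thought the two methyl groups would push C2 away from C8. It expected the two forming bonds to end up close to equal, with C2-C8 somewhat longer than N7-C5. The forecaster pictured both distances as still clear of their final single-bond lengths, with both partners bent only modestly. It concluded that the transition state would be central.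

Now we open the calculation and go through it one item at a time. It locates a transition state with a single imaginary frequency of 421i cm-1, and the path has a single stage. The setting, unless another is named: electronic energy, ωB97M-V/def2-TZVP//B3LYP-D3(BJ)/def2-SVP, the gas phase, with a barrier measured from the complex of the two partners. Counted from the separated molecules, the climb comes out as a 5.4 kcal/mol barrier in electronic energy above the separated molecules at B3LYP-D3(BJ)/def2-SVP in the gas phase. Counted from the complex of the two partners, the calculation has a 16.2 kcal/mol barrier in electronic energy above the complex of the two partners at ωB97M-V/def2-TZVP//B3LYP-D3(BJ)/def2-SVP in the gas phase. The blind forecast of 16.0 kcal/mol for the barrier in electronic energy above the complex of the two partners at ωB97M-V/def2-TZVP//B3LYP-D3(BJ)/def2-SVP in the gas phase proved 0.2 kcal/mol too low, which counts as a hit. The step as a whole carries a reaction energy that comes to -59.2 kcal/mol in electronic energy between the minima at the two ends of the path at ωB97M-V/def2-TZVP//B3LYP-D3(BJ)/def2-SVP in the gas phase.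

Bending the partners into their transition-state shapes has a price: the electronic distortion energy of partner A at B3LYP-D3(BJ)/def2-SVP in the gas phase, 12.5 kcal/mol, is larger than that of partner B, 7.9 kcal/mol. Their contact at that point brings an electronic interaction energy of -14.9 kcal/mol between the two distorted partners at the transition state at B3LYP-D3(BJ)/def2-SVP in the gas phase. On the frontier orbitals, the gap from the HOMO of partner A to the LUMO of partner B at B3LYP-D3(BJ)/def2-SVP, 6.4 eV, and the gap from the HOMO of partner B to the LUMO of partner A at B3LYP-D3(BJ)/def2-SVP, 6.4 eV, are about the same.

Next come the new bonds themselves. The optimised structure has a C2-C8 distance of 2.22 Å at the transition state. The forecast of 2.35 Å for C2-C8 proved 0.13 Å too long, which counts as a hit. For the other new bond, the same structure has an N7-C5 distance of 2.45 Å. The forecast of 2.25 Å for N7-C5 proved 0.20 Å too short. The guess that C2-C8 would be the longer of the two forming bonds does not hold: it is the shorter. The finished ring has a C2-C8 distance of 1.52 Å at the product end of the path and an N7-C5 distance of 1.47 Å. In the motion across the top of the barrier, C2-C8 makes up 69% of the stretching of the two forming bonds in the imaginary mode, and N7-C5 makes up 31% of the stretching of the two forming bonds in the imaginary mode.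

That leaves the look of the transition state. Bond orders are Wiberg bond orders in the IAO basis and charges are IAO charges, at B3LYP-D3(BJ)/def2-SVP. The new bonds carry a bond order of 0.29 for C2-C8 at the transition state and a bond order of 0.24 for N7-C5. The bonds of the two partners carry a bond order of 2.12 for C2-N3, a bond order of 1.58 for C8-C5 and a bond order of 1.47 for N3-N7. As for the flow of charge, partner A has given up 0.04 e of charge at the transition state, and partner B has taken up 0.04 e of charge at the transition state. Measured along the path, C2-C8 stands at 30% of its change in bond order at the transition state, and N7-C5 stands at 24% of its change in bond order. The two forming bonds have made 27% of their change in bond order on average. The blind forecast that the transition state would be central does not hold: this is an early transition state.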